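In `[H]/N=[C:4](\[O:9]C)[C:5](N(C)C)=[CH2:8]` the carbon C4 carries a methoxy group through O9 and a doubly bonded nitrogen with its one hydrogen, and the neighbouring carbon C5 carries a dimethylamino group and the methylene end C8; the step leads to `[H]/N=[C:4]1\[CH2:8][C:5]1(N(C)C)[O:9]C`. What changes in this step is this: a carbon-carbon bond forms, a carbon-oxygen bond forms, a carbon-oxygen bond breaks and a carbon-carbon double bond becomes a single bond; the class of this step holds steps that start from one molecule, taken from a public data set and computed anew, that share one pattern of such changes with it. The class takes in which changing bonds share an atom and leaves out all else in a structure; in size the members go up to 10 non-hydrogen atoms.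

The reactant is a single open-chain molecule of nine non-hydrogen atoms. C4 and C5 are directly bonded, and each stands at one end of a double bond: C4 to the nitrogen, C5 to C8. Neither C4 nor C5 bears a hydrogen, while C8 bears two and has C5 as its only non-hydrogen neighbour. Four atoms react: C4, C5, C8 and O9. C4-O9 breaks and C5-O9 forms, which places the methoxy group on C5. C4-C8 forms, and C5-C8 drops to a single bond. New in the product is a three-membered carbon ring of C4, C5 and C8: C4 is a ring carbon with its double bond to nitrogen outside the ring, C5 a ring carbon bearing the methoxy and dimethylamino groups, and C8 a ring methylene.

The two barriers told here count from the minimum at the reactant end of the path; in this class one molecule passes through the saddle point; all at B3LYP-D3(BJ)/def2-SVP in the gas phase, the geometries and harmonic frequencies too. The zero-point energy is the vibrational energy left at absolute zero; the saddle point's share less the starting point's is added to the electronic barrier. This step's barrier goes from 79.4 kcal/mol in electronic energy to 76.4 kcal/mol with zero-point energy: by -3.0 kcal/mol. 120 steps of the class are counted: their median correction is -2.5 kcal/mol, and four of five run from -3.4 kcal/mol to -1.7 kcal/mol; this step's correction lies inside that range. With only the electronic barrier of a further step in hand: take off 2.5 kcal/mol, keep 0.9 kcal/mol as margin; at least four of five counted steps lay inside. Checked on this step itself: 76.9 kcal/mol from the rule, 76.4 kcal/mol from the calculation, a distance of 0.5 kcal/mol, inside the margin.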